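How high is the barrier of this step, how far does that number depend on the calculation, and what do I allow for on a next step of the same class?

Start from the drawing: `C[C:4](=O)[O:3]/[C:1](C)=[CH:6]\[C:7](C)=[N:8]\c1ccoc1>>C[C:4](=O)[N:8](c1ccoc1)/[C:7](C)=[CH:6]\[C:1](C)=[O:3]`. As drawn, from left to right, this step is a 1,5-shift of an acyl group from oxygen to nitrogen.

Now take the groups at the reacting atoms one at a time. O3 carries the acetyl group, whose carbon C4 bears a methyl group and a carbonyl oxygen. O3 is also bonded to C1, and C1 bears a methyl group and a double bond to C6. C6 bears one hydrogen and is joined by a single bond to C7. C7 bears another methyl group and a double bond to N8. N8 carries a furan ring, attached through a ring carbon that is separated from the ring oxygen by one further carbon. Counted from O3, the chain O3, C1, C6, C7, N8 has five atoms, and C4 is bonded at its O3 end.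

In the step, O3-C4 breaks and N8-C4 forms. Along the chain, C1-O3 rises to a double bond, C6-C1 drops to a single bond, C7-C6 rises to a double bond and N8-C7 drops to a single bond. In the product, `C[C:1](=[O:3])/[CH:6]=[C:7](/C)[N:8]([C:4](C)=O)c1ccoc1`, N8 now bears the acetyl group as well as the furan ring and C7, and C1 is a ketone carbon with O3 as its carbonyl oxygen.

Counted from the reactant at its lowest located minimum: electronic energies, gas phase, geometries from B3LYP-D3(BJ)/def2-SVP throughout. The barrier of this step: 9.5 kcal/mol at M06-2X/def2-TZVP; 8.1 kcal/mol at ωB97M-V/def2-TZVP; the move, -1.4 kcal/mol. In its class, 146 steps computed alike, the same change comes to -0.9 kcal/mol in the median and to between -1.8 kcal/mol and -0.5 kcal/mol in eight of ten: this step lies inside that span. What carries over to a next step computed alike is the barrier at M06-2X/def2-TZVP plus the class's median, with an allowance of 0.9 kcal/mol, as an estimate of the barrier at ωB97M-V/def2-TZVP: it held in eight of ten or more of these steps. This step's own barriers, 9.5 kcal/mol at M06-2X/def2-TZVP and 8.1 kcal/mol at ωB97M-V/def2-TZVP, differ by 1.4 kcal/mol; the sum with the median, 8.6 kcal/mol, is 0.5 kcal/mol off, within the allowance. This step belongs to the 146 steps counted.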